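At the reactant end of the path, before any bond has started to change, the reaction as drawn is `[BH3-:6][NH3+:8].C[Si](C)(C)C[N:2]=[CH2:4]>>[BH2:6][NH2:8].C[Si](C)(C)C[NH:2][CH3:4]`. The step drawn here, read from left to right, is a transfer of two hydrogens from an amine borane to an imine. The amine borane `[BH3-:6][NH3+:8]` has boron B6 joined to nitrogen N8, with a formal charge of minus on B6 and plus on N8. Among the hydrogens on these two atoms, H6 is bonded to B6 and H8 to N8. The imine `[CH2:4]=[N:2]C[Si](C)(C)C` has a double bond from N2 to the methylene carbon C4, and N2 also carries a methylene group attached to a silicon atom with three methyl groups. Two bonds form in the drawing, H8-N2 and H6-C4, and two break, H8-N8 and B6-H6. H8 thus moves from N8 to N2, and H6 from B6 to C4. C4-N2 drops to a single bond. In the amine `[CH3:4][NH:2]C[Si](C)(C)C`, C4 is a methyl group on N2, and N2 carries the former H8. In `[BH2:6][NH2:8]` the formal charges are gone, B6 keeps two hydrogens and N8 keeps two. Two things stay open from the drawing alone: where on the path the transition state lies, and how the changing bonds are timed.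

What follows is electronic energy at B3LYP-D3(BJ)/def2-SVP in the gas phase wherever nothing else is named, with each barrier counted from the complex of the two partners. In addition, the bond orders are of Wiberg's kind, in the IAO basis and the charges are IAO charges. The atoms to watch are H8 and H6, with their bonds to N2, C4, N8 and B6. 26% into the stretch of the path in which the bonds change, the electronic energy at B3LYP-D3(BJ)/def2-SVP in the gas phase stands at 16.7 kcal/mol above the complex of the two partners; H8-N2 is 1.57 Å long (bond order 0.20), H6-C4 is 1.78 Å long (0.14), H8-N8 is 1.08 Å long (0.70), B6-H6 is 1.24 Å long (0.82).

Where does the transition state lie? The transition state lies at 42% of the stretch of the path in which the bonds change. And how far along does each of the four bonds stand at that point? H8-N2, H6-C4, H8-N8 and B6-H6 are about equally far along at the transition state. How far have the bond changes come there on average? Judged by how far the bond changes have come at the transition state, 36% on average (under 40% early, over 60% late), the transition state is early; the per cent of the stretch says where it lies on the way, which is another measure. How high is this saddle point? The climb to it comes out as a 20.3 kcal/mol barrier in electronic energy above the complex of the two partners at B3LYP-D3(BJ)/def2-SVP in the gas phase, and beside it stands a 24.3 kcal/mol barrier in electronic energy above the complex of the two partners at ωB97M-V/def2-TZVP//B3LYP-D3(BJ)/def2-SVP in the gas phase.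

H8 and H6 remain the atoms to watch at the next point of the path, with N2, C4, N8 and B6. 51% into the stretch of the path in which the bonds change, the electronic energy at B3LYP-D3(BJ)/def2-SVP in the gas phase stands at 15.6 kcal/mol above the complex of the two partners; H8-N2 is 1.14 Å long (bond order 0.63), H6-C4 is 1.43 Å long (0.49), H8-N8 is 1.45 Å long (0.28), B6-H6 is 1.44 Å long (0.45). At 51% of that stretch the path is not yet at its end: the energy there lies 34.5 kcal/mol above the minimum at the product end of the path. The calculation gives a -18.9 kcal/mol reaction energy in electronic energy between the minima at the two ends of the path at B3LYP-D3(BJ)/def2-SVP in the gas phase. Do H8-N2 and H6-C4 change together or one after the other? Along the path H8-N2 and H6-C4 change together.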